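The forecaster in this case could see the drawn structures, the two bonds that change, the level of theory, the medium and the question asked, and it could see no number of the calculation. The reaction as drawn is `C[S:9]C.Fc1ccc([CH2:1][Cl:2])cc1>>C[S+:9](C)[CH2:1]c1ccc(F)cc1.[Cl-:2]`. The step drawn here, read from left to right, is a bimolecular alkylation of a sulfide by an alkyl halide to a sulfonium salt. Partner A is `C[S:9]C`, which bears S9, and partner B is `Fc1ccc([CH2:1][Cl:2])cc1`, which bears C1 and Cl2. Sulfur S9 carries two methyl groups. C1 is a methylene carbon that joins the six-membered ring to Cl2, and a fluorine stands para to it on that ring. S9-C1 forms and C1-Cl2 breaks, and the neutral pair on the left gives a cation and a chloride anion on the right.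

The forecaster reasoned that the sulfur would attack C1 from the back side while the bond to Cl2 broke. It judged the sulfide a moderate nucleophile and thought that chloride leaving a primary carbon should cost energy too. The forecaster argued that neutral partners giving ions should depend on the polar medium for stabilisation. The forecaster expected the ring on C1 to lower the barrier, because positive charge developing at C1 would spread into it. It thought the para fluorine would have a small net effect. The forecaster concluded that these effects should come down to a single estimate of the barrier. For the geometry the forecaster pictured a roughly synchronous displacement with both partial bonds stretched beyond their equilibrium lengths. It expected one definite length for S9-C1 and one for C1-Cl2 at the transition state. It reasoned that the transition state should sit roughly midway along the path, and it called that position central.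

Now the calculation, beginning with the frontier orbitals of the separate partners. The gap from the HOMO of partner B to the LUMO of partner A at B3LYP-D3(BJ)/ma-def2-SVP (with p functions on hydrogen), 7.5 eV, is larger than the gap from the HOMO of partner A to the LUMO of partner B at B3LYP-D3(BJ)/ma-def2-SVP (with p functions on hydrogen), 5.0 eV. For the energies of the path, barriers are counted from the separated molecules; the geometries were optimised in that medium too; unless something else is named they are given in electronic energy, in a conductor-like polarizable continuum model of acetonitrile, at ωB97M-V/def2-TZVP//B3LYP-D3(BJ)/ma-def2-SVP (with p functions on hydrogen). Split by partner, the 0.1 kcal/mol of electronic energy to distort partner A, the 15.6 kcal/mol of electronic energy to distort partner B and the electronic interaction energy of -10.8 kcal/mol between them add up to the barrier of 4.9 kcal/mol in electronic energy above the separated molecules at B3LYP-D3(BJ)/ma-def2-SVP (with p functions on hydrogen) in a conductor-like polarizable continuum model of acetonitrile. A second figure for the climb is a barrier in electronic energy above the separated molecules at ωB97M-V/def2-TZVP//B3LYP-D3(BJ)/ma-def2-SVP (with p functions on hydrogen) in a conductor-like polarizable continuum model of acetonitrile that comes to 16.3 kcal/mol. The blind forecast of 22.0 kcal/mol for the barrier in electronic energy above the separated molecules at ωB97M-V/def2-TZVP//B3LYP-D3(BJ)/ma-def2-SVP (with p functions on hydrogen) in a conductor-like polarizable continuum model of acetonitrile came out 5.7 kcal/mol too high. For the step as a whole the calculation has a reaction energy of -2.5 kcal/mol in electronic energy between the separate, relaxed molecules of the two sides at ωB97M-V/def2-TZVP//B3LYP-D3(BJ)/ma-def2-SVP (with p functions on hydrogen) in a conductor-like polarizable continuum model of acetonitrile.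

Next comes the geometry of the saddle point, a structure with a single imaginary frequency of 243i cm-1. The breaking bond appears as C1-Cl2 at 1.86 Å at the reactant end of the path and C1-Cl2 at 2.47 Å at the transition state. The forecast of 2.32 Å for C1-Cl2 came out 0.15 Å too short, which counts as a hit. For the forming bond the path offers S9-C1 at 1.85 Å at the product end of the path and S9-C1 at 2.68 Å at the transition state. The forecast of 2.40 Å for S9-C1 came out 0.28 Å too short. The three reacting atoms are arranged with an angle S9-C1-Cl2 of 161° at the transition state.

There remains the question of how far the bonds have come, and here the charges are IAO charges and the bond orders are of Wiberg's kind, in the IAO basis, at B3LYP-D3(BJ)/ma-def2-SVP (with p functions on hydrogen). On the leaving atom the calculation sets Cl2 with a charge of -0.20 e at the reactant end of the path beside Cl2 with a charge of -0.70 e at the transition state. On the attacking atom the same two points show S9 with a charge of 0.04 e at the reactant end of the path and S9 with a charge of 0.23 e at the transition state. The optimised structure has an S9-C1 bond order of 0.27 and a C1-Cl2 bond order of 0.36. S9-C1 has covered 29% of the way to its product bond order, and C1-Cl2 has covered 62% of the way to its product bond order. By this measure the displacement is less synchronous than the forecaster pictured, with the breaking bond ahead of the forming one. The two forming and breaking bonds have made 45% of their change in bond order on average. The blind forecast that the transition state would be central holds: the transition state is central.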